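In `COC(=O)[C:2](C#N)=[N+:6]=[N-:3].CO[C:4]#[CH:9]>>COC(=O)[C@@:2]1(C#N)[N:6]=[N:3][C:4](OC)=[CH:9]1`, the diazo carbon C2 carries a methyl ester group and a cyano group, the alkyne carbon C4 carries a methoxy group through its oxygen, and the terminal alkyne carbon C9 carries one hydrogen. The step drawn here, read from left to right, is a 1,3-dipolar cycloaddition of a diazo compound to an alkyne. The diazo unit is the chain C2, N6, N3, drawn with a positive formal charge on the central N6 and a negative formal charge on the terminal N3. The alkyne contributes C4 and C9, joined by a triple bond. Two bonds form: C2-C9 joins the diazo carbon to the terminal alkyne carbon, and N3-C4 joins the terminal nitrogen to the carbon bearing the methoxy group. C2-N6, double in the diazo compound, drops to a single bond. C9-C4, triple in the alkyne, is a double bond in the product `COC(=O)[C@:2]1(C#N)[CH:9]=[C:4](OC)[N:3]=[N:6]1`, which carries no formal charges. Its ring has five atoms: C2, N6, N3, C4 and C9. C2 has four different neighbours in the product, namely the ester carbon, the cyano carbon, N6 and C9, and it is drawn with one configuration. Barriers are heights above the separated molecules; the level is B3LYP-D3(BJ)/def2-SVP throughout, and the kind of energy is electronic; a solvent model enters by single points alone, on the geometries optimised in the gas phase. In a conductor-like polarizable continuum model of acetonitrile this step's barrier is 18.7 kcal/mol; in the SMD (solvation model based on density) continuum model of acetonitrile it is 17.5 kcal/mol, a shift of -1.2 kcal/mol with the change of model. Looking at all 520 counted steps of this class, the barrier shifts by a median of -0.8 kcal/mol, in eight of ten steps by -1.3 kcal/mol to -0.2 kcal/mol; this step belongs to those counted and lies within that span. If a further step of this class is in question, take 0.8 kcal/mol off its barrier in the conductor-like model of acetonitrile to estimate the one in the SMD model of acetonitrile; the margin on that is 0.6 kcal/mol, the farthest that the span runs from its median; the margin takes up the spread of the shift: how near a continuum model comes to a real solvent is another matter; with 0.6 kcal/mol of margin on 0.8 kcal/mol, eight cases of ten share the sign of the shift, while its size runs from -1.3 kcal/mol to -0.2 kcal/mol. Worked through for this step, 18.7 kcal/mol less 0.8 kcal/mol equals 17.9 kcal/mol, while the SMD model of acetonitrile gives 17.5 kcal/mol, and that leaves 0.4 kcal/mol, inside the margin; the barrier in the conductor-like model of acetonitrile, left as it is, lies 1.2 kcal/mol from the value computed in the SMD model of acetonitrile.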